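Trust nothing here that cannot be counted off a drawing. The drawings open the account: `C=[CH:3][CH:5](C)[C:9](=[O:7])[NH:2]C>>C[CH:5]=[C:9]=[O:7].C=[CH:3][NH:2]C` is the first reaction and `C[C:4](=O)[NH:12][CH2:13]CO>>[H]/[N:12]=[CH:13]\CO.C[CH:4]=O` is the second reaction.

The first reaction has five named atoms. C3 is the inner carbon of a vinyl group, double bonded to a terminal methylene and single bonded to C5. C5 is a saturated carbon with one hydrogen and three carbon neighbours: C3, a methyl group and C9. C9 is the carbonyl carbon of an amide, O7 is its oxygen, and N2 is the amide nitrogen, which bears one hydrogen and a methyl group. Read whole, the reactant `C=CC(C)C(=O)NC` is a secondary amide whose carbon next to the carbonyl bears both a methyl group and the vinyl group.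

The second reaction has four named atoms. C4 is the carbonyl carbon of an acetyl group, N12 is the amide nitrogen bonded to it, with one hydrogen of its own, C13 is the methylene carbon on N12, and H13 is one of the two hydrogens on C13. The carbonyl oxygen has no label, and neither has the carbon beyond C13, which bears a hydroxyl group. Read whole, `CC(=O)NCCO` is a secondary amide too: an acetyl group on nitrogen, and on that nitrogen a chain of two carbons ending in the hydroxyl group.

Now the bonds, taken one at a time and checked against both sides of each arrow. The first reaction breaks two bonds and forms one. C5-C3 breaks, and the vinyl group leaves the carbon next to the carbonyl. N2-C9 breaks, and that is the amide bond itself. N2-C3 forms, so the vinyl group ends on the nitrogen. C5-C9 rises to a double bond, while O7 is drawn double to C9 on both sides of the arrow.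

What stands at the end that was absent at the start? Two molecules stand there. `C[CH:5]=[C:9]=[O:7]` is a ketene: C5, C9 and O7 form a chain joined by two double bonds, and C5 keeps its methyl group and its hydrogen. `C=[CH:3][NH:2]C` is an enamine: C3 is still double bonded to its methylene and now single bonded to N2, and N2 still bears its hydrogen and its methyl group. At this reaction's saddle point the calculation has four of the five named atoms in a ring, N2, C3, C5 and C9, and the bond from C9 to O7 lies outside it.

The second reaction also breaks two bonds and forms one. C13-H13 breaks, and the hydrogen leaves the methylene carbon. N12-C4 breaks, and here again the amide bond goes. C4-H13 forms, so the hydrogen ends on the carbonyl carbon. C13-N12 rises to a double bond. Two molecules stand at the end here as well. `[H]/[N:12]=[CH:13]\CO` is an imine: N12 bears one hydrogen, and C13 bears one hydrogen and the chain to the hydroxyl group. `C[CH:4]=O` is acetaldehyde: C4 keeps its methyl group and its oxygen and now bears the former H13. At the saddle point of this reaction the reacting atoms form a ring of four, C4, N12, C13 and H13.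

Now lay one drawing beside the other and look for what is truly shared. Each starts from one neutral molecule with a secondary amide group, and each ends as two neutral molecules. In each the bond from the carbonyl carbon to the amide nitrogen breaks: N2-C9 in one drawing, N12-C4 in the other. In each one bond between heavy atoms rises to a double bond: C5-C9 in one drawing, C13-N12 in the other.

The differences can be counted as well. What travels in the first reaction is a vinyl group, from C5 to N2. What travels in the second reaction is one hydrogen, from C13 to C4. The direction differs as well: the vinyl group leaves the carbon on the acyl side of the nitrogen and lands on the nitrogen, whereas H13 leaves the carbon on the other side of the nitrogen and lands on the carbonyl carbon. The products differ in kind: a ketene and an enamine on one side, an imine and an aldehyde on the other. The first reactant has eight heavy atoms and a carbon-carbon double bond; the second has seven and a hydroxyl group.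

Before any number, the terms of the comparison: one or more of the bonds that form or break in the second reaction end at a hydrogen atom, in the first reaction none does; both start from one molecule and end as more than one; the two are paired because their electronic barriers lie within 5.0 kcal/mol, their heavy atoms within three, they share no molecule and are not of one class.

Each drawing stands for one reaction step with one saddle point between reactant and products. The level is ωB97M-V/def2-TZVP on geometries from B3LYP-D3(BJ)/def2-SVP in the gas phase throughout; each barrier is counted from the minimum at the reactant end of the path. Temperature 298.15 K; zero-point and thermal terms from a frequency calculation at B3LYP-D3(BJ)/def2-SVP. For the first reaction, in kcal/mol: 87.1 in electronic energy, 84.3 with zero-point energy, 84.0 as an enthalpy, 85.4 as a free energy (harmonic, 1 atm), 84.9 as a free energy (low modes after Grimme, 1 M). From electronic energy to free energy, the second reaction's barrier in kcal/mol reads 89.4 (electronic energy), 85.6 (zero-point energy added), 85.4 (enthalpy), 86.1 (free energy, harmonic, 1 atm), 85.9 (free energy, low modes after Grimme, 1 M).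

Look back at the left side of each arrow: one molecule stands there, the amide. Moving the standard state from 1 atm to 1 M leaves both free-energy barriers as they are: in each reaction one species goes in and one saddle point comes out. Apart from the standard state, the last step moves the first reaction's barrier by about -0.5 and the second's by about -0.1 kcal/mol: the low modes' treatment after Grimme. In electronic energy the second reaction's barrier is the higher by 2.3 kcal/mol; in free energy (low modes after Grimme, 1 M) the two lie within 1.0 kcal/mol of each other: the gap has closed to within that mark. Zero-point energy gives +1.0, the step to enthalpy -0.1, the step to free energy +0.7 and the last step -0.3 kcal/mol to the first reaction's barrier less the second's: in sum +1.3 kcal/mol, from -2.3 kcal/mol in electronic energy to -1.0 kcal/mol in free energy (low modes after Grimme, 1 M); a plus raises the first reaction's barrier against the second's. Of the four steps zero-point energy moves the gap most; among pairs of this kind (a hydrogen at the changing bonds in one reaction alone; both from one molecule to more than one) drawn as this one is, computed alike, in which one step leads at all, it is that step in 81 of every 100. Adding zero-point energy moves the second reaction's barrier by -3.8 and the first reaction's by -2.8 kcal/mol: the second reaction's step is the lower by 1.0 kcal/mol.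

C13-H13 sits on the methylene carbon between N12 and the carbon that bears the hydroxyl group in the second reaction's reactant as drawn, and it breaks there. The first reaction has eleven modes above 2,500 cm-1 in the reactant and eleven at the saddle point; the second has nine and eight; in both the first count equals the number of bonds to hydrogen atoms; C13-H13, the one bond to hydrogen that breaks in the second reaction, stands beside one such mode that is missing at its saddle point; the first reaction has no bond to hydrogen that breaks and keeps every such mode.

Every hydrogen of the first reaction stays where it is drawn, and the travelling hydrogen of the second reaction ends on the carbonyl carbon of the aldehyde: of the two zero-point steps the modes above 2,500 cm-1 give -0.1 in the first reaction and -4.4 kcal/mol in the second, 4.3 kcal/mol apart, the lower in the second reaction; all other modes together give -2.7 in the first and +0.6 kcal/mol in the second.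

Of the two reactions drawn here, the second alone has a hydrogen among its named atoms: in this pair, as in 82 of 100 of its kind, the lower zero-point step is that of the reaction with a hydrogen among the atoms whose bonds form or break; here every pair of the kind is counted, whichever step leads, and only the two zero-point steps are compared. The modes above 2,500 cm-1 are the stretches of the bonds to hydrogen; in the second reaction the hydrogen whose bond breaks has no such stretch at the saddle point, and that stretch's zero-point energy comes off the barrier; of the 4.3 kcal/mol that the modes above 2,500 cm-1 put between the two zero-point steps, all other modes together take back 3.3 kcal/mol.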